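`CC(C)[C:2]#[N+:4][O-:6].CS[C:1](C)=[CH2:3]`

What does putting a fluoro group on C1 in place of a methylthio group do to this cycloaddition? Let us begin with what the drawings show. The nitrile oxide `CC(C)[C:2]#[N+:4][O-:6]` carries an isopropyl group on its carbon, C2, and its other end is the oxygen, O6. It meets one of two alkenes, `[CH2:3]=[C:1](C)SC` or `[CH2:3]=[C:1](C)F`. Each alkene has a terminal methylene, C3, and a substituted carbon, C1, which bears a methyl group and the group that varies. The change therefore sits directly on an atom that gains a bond. C2-C1 forms, O6-C3 forms, and the reacting atoms make a ring of five atoms at the transition state.

Now think about what someone would predict with only these structures in hand. The forecaster reasoned that a donor on C1 would make this pairing of atoms a mismatch. The forecaster argued that a strong lone-pair donor like the methylthio group would polarise the alkene toward C3. Fluorine was thought to be a much weaker lone-pair donor. The fluoro alkene should be much less polarised, and its mismatch penalty should be smaller. The forecaster also expected the small fluorine to sit more comfortably beside the isopropyl group. It reasoned that sulfur's polarisability and the limited reactivity of fluoroalkenes would narrow the gap. It concluded that the fluoro member would have the lower barrier.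

Here are the energies. Energies are given in electronic energy at ωB97M-V/def2-TZVP//B3LYP-D3(BJ)/def2-SVP in the gas phase, unless something else is named, and a barrier is counted from the separated molecules. The blind forecast that the fluoro member would have the lower barrier does not hold: the barrier in electronic energy above the separated molecules at ωB97M-V/def2-TZVP//B3LYP-D3(BJ)/def2-SVP in the gas phase for the fluoro member, 19.1 kcal/mol, is higher than that for the methylthio member, 17.3 kcal/mol. On the size of the gap, the blind forecast of 2.0 kcal/mol for the gap by which the fluoro member would lie below the other, both barriers taken in electronic energy above the separated molecules at ωB97M-V/def2-TZVP//B3LYP-D3(BJ)/def2-SVP in the gas phase, came out 3.8 kcal/mol too large. Read from the fluoro member to the methylthio member, the barrier in electronic energy above the separated molecules at ωB97M-V/def2-TZVP//B3LYP-D3(BJ)/def2-SVP in the gas phase of the methylthio member lies 1.8 kcal/mol below that of the fluoro member.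

Next, look at each transition state. The varied group stands on C1, and the two new bonds are C2-C1 and O6-C3. Bond orders are Wiberg bond orders in the IAO basis, at B3LYP-D3(BJ)/def2-SVP. For these two bonds, the two members are about the same in the C2-C1 distance, the O6-C3 distance, the share of its change in bond order that C2-C1 has made and the share of its change in bond order that O6-C3 has made, all at the transition state. As for the position along the path, the transition state is early in both members.

The step ends at the ring products, `CS[C@]1(C)CON=C1C(C)C` for the methylthio member and `CC(C)C1=NOC[C@]1(C)F` for the fluoro member. For that end point, the reaction energy in electronic energy between the separate, relaxed molecules of the two sides at ωB97M-V/def2-TZVP//B3LYP-D3(BJ)/def2-SVP in the gas phase for the fluoro member, -45.4 kcal/mol, is higher than that for the methylthio member, -46.5 kcal/mol. Finally, compare the two barriers once more at the level of the geometries: the barrier in electronic energy above the separated molecules at B3LYP-D3(BJ)/def2-SVP in the gas phase for the methylthio member, 11.9 kcal/mol, is lower than that for the fluoro member, 14.2 kcal/mol.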